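You have one pair of starting molecules here, `Brc1ccco1` and `O=C/C=C/C(F)(F)F`, and four paths leading away from them. What differs between those paths? Look at the labels. In `Br[c:8]1o[cH:1][cH:9][cH:7]1`, C8 carries the bromine, C1 is the other carbon next to the ring oxygen, and C7 and C9 complete the ring. In `O=C/[CH:5]=[CH:2]/C(F)(F)F`, the double bond joins C5, which carries the aldehyde group, to C2, which carries the trifluoromethyl group.

How can these four carbons pair up? The ortho paths join C8 to C5 and C1 to C2, as in `Br[c:8]1o[cH:1][cH:9][cH:7]1.O=C/[CH:5]=[CH:2]/C(F)(F)F>>O=C[C@H:5]1[C@@:8]2(Br)O[C@H:1]([CH:9]=[CH:7]2)[C@@H:2]1C(F)(F)F`. The meta paths swap the partners and join C8 to C2 and C1 to C5, as in `Br[c:8]1o[cH:1][cH:9][cH:7]1.O=C/[CH:5]=[CH:2]/C(F)(F)F>>O=C[C@H:5]1[C@H:1]2O[C@:8](Br)([CH:7]=[CH:9]2)[C@@H:2]1C(F)(F)F`. Two new bonds form on every path. In all four products, C7-C9 rises to a double bond, and C8-C7, C9-C1 and C5-C2 each drop to a single bond. At the transition state the reacting atoms form a ring of six atoms. The exo and endo paths of one pairing change the same bonds and go by different names: `O=C[C@@H]1[C@@H](C(F)(F)F)[C@H]2C=C[C@]1(Br)O2` is the exo ortho product and `O=C[C@H]1[C@H](C(F)(F)F)[C@H]2C=C[C@]1(Br)O2` the endo ortho product, while `O=C[C@H]1[C@@H]2C=C[C@@](Br)(O2)[C@@H]1C(F)(F)F` is the exo meta product and `O=C[C@@H]1[C@@H]2C=C[C@@](Br)(O2)[C@H]1C(F)(F)F` the endo meta product.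

That leaves you three questions. How far have the new bonds come at each saddle point? How high is each barrier? And what do the two sides of each reaction tell you?

Start with the geometry, and with one convention for counting progress: bond orders are Wiberg bond orders in the IAO basis, at B3LYP-D3(BJ)/def2-SVP. Take the exo path of the ortho pairing to its transition state. You meet C8-C5 at 2.46 Å and C1-C2 at 1.92 Å at the transition state of the exo ortho path, and on average the two forming bonds stand at 42% of their change in bond order. Its endo partner has C8-C5 at 2.50 Å and C1-C2 at 1.92 Å at the transition state of the endo ortho path, and on average the two forming bonds stand at 41% of their change in bond order. Now turn to the exo path of the meta pairing, with C8-C2 at 2.02 Å and C1-C5 at 2.27 Å at the transition state of the exo meta path, and on average the two forming bonds stand at 44% of their change in bond order. Its endo partner comes to C8-C2 at 2.08 Å and C1-C5 at 2.22 Å at the transition state of the endo meta path, and on average the two forming bonds stand at 45% of their change in bond order.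

Now the energies. The level is ωB97M-V/def2-TZVP//B3LYP-D3(BJ)/def2-SVP in the gas phase and the energies are given in electronic energy, unless something else is named; a barrier is counted from the separated molecules. The calculation gives a barrier on the exo ortho path of 15.6 kcal/mol in electronic energy above the separated molecules at ωB97M-V/def2-TZVP//B3LYP-D3(BJ)/def2-SVP in the gas phase. For the endo partner it has a barrier on the endo ortho path of 14.8 kcal/mol in electronic energy above the separated molecules at ωB97M-V/def2-TZVP//B3LYP-D3(BJ)/def2-SVP in the gas phase. In the meta pairing you find a barrier on the exo meta path of 15.9 kcal/mol in electronic energy above the separated molecules at ωB97M-V/def2-TZVP//B3LYP-D3(BJ)/def2-SVP in the gas phase. The endo meta structure comes out with a barrier on the endo meta path of 18.6 kcal/mol in electronic energy above the separated molecules at ωB97M-V/def2-TZVP//B3LYP-D3(BJ)/def2-SVP in the gas phase.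

What do you see when you set the two ortho paths side by side? The barrier in electronic energy above the separated molecules at ωB97M-V/def2-TZVP//B3LYP-D3(BJ)/def2-SVP in the gas phase of the endo ortho path and that of the exo ortho path lie 0.8 kcal/mol apart, which counts as about the same. In the calculation, the endo ortho path and the exo ortho path lie too close to name a winner. And across the two pairings? The barrier in electronic energy above the separated molecules at ωB97M-V/def2-TZVP//B3LYP-D3(BJ)/def2-SVP in the gas phase on the endo ortho path, 14.8 kcal/mol, is lower than that on the exo meta path, 15.9 kcal/mol. Inside the meta pairing, the barrier in electronic energy above the separated molecules at ωB97M-V/def2-TZVP//B3LYP-D3(BJ)/def2-SVP in the gas phase on the exo meta path, 15.9 kcal/mol, is lower than that on the endo meta path, 18.6 kcal/mol. The four paths show a range of 3.8 kcal/mol between the lowest and the highest value of the barrier in electronic energy above the separated molecules at ωB97M-V/def2-TZVP//B3LYP-D3(BJ)/def2-SVP in the gas phase in the series.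

Go back to the saddle points. Which of the two new bonds has come further? C1-C2 is further along than C8-C5 at the transition state of the exo ortho path, and at the transition state of the endo ortho path, C8-C5 is less advanced than C1-C2. The exo meta structure has its own answer: C8-C2 is further along than C1-C5 at the transition state of the exo meta path. For the endo meta structure, take the distances: C1-C5 at the transition state of the endo meta path, 2.22 Å, is longer than C8-C2, 2.08 Å.

How evenly do the two bonds form? Across the ortho pairing you read a synchronicity of 0.65 at the transition state of the exo ortho path and a synchronicity of 0.60 at the transition state of the endo ortho path. Across the meta pairing you read a synchronicity of 0.83 at the transition state of the exo meta path and a synchronicity of 0.88 at the transition state of the endo meta path. And where does each saddle point stand along its path? The transition state is central in all four paths.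

Now the reaction energies. In rising order of the reaction energy in electronic energy between the separate, relaxed molecules of the two sides at ωB97M-V/def2-TZVP//B3LYP-D3(BJ)/def2-SVP in the gas phase: the endo ortho path, -18.8 kcal/mol; the exo ortho path, -17.5 kcal/mol, and the exo meta path, -16.9 kcal/mol, about the same; the endo meta path, -15.6 kcal/mol. Does the reaction energy go along with the barrier here?

Among the four paths, in every pair that differs in both, the lower barrier in electronic energy above the separated molecules at ωB97M-V/def2-TZVP//B3LYP-D3(BJ)/def2-SVP in the gas phase goes with the lower reaction energy between the separate, relaxed molecules of the two sides.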